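`C=[C:3]([C:8](=O)O)[C:2](N)=[C:4](N)N`

Look at the bonds you have to make and break. C8-C4 forms and C8-C3 breaks. The carboxylic acid carbon, C8, leaves C3 and ends up on C4, the carbon that already carries two amino groups. Here is the starting molecule with its labels, `C=[C:3]([C:8](=O)O)[C:2](N)=[C:4](N)N`, and here is what it turns into, `C=[C:3]=[C:2](N)[C:4](N)(N)[C:8](=O)O`.

What happens to the carbons in between? C2 sits between C3 and C4. In the drawn structures C2-C3 rises to a double bond, and C2-C4 drops to a single bond. C3 was already doubly bonded to the terminal methylene carbon, so in the product it carries two double bonds in a row.

Which atoms take part at the saddle point? C8, C3, C2 and C4, and there the reacting atoms form a ring of four atoms.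

Now you need an energy, and with it a convention. Take this down: unless something else is named, an energy here is an electronic energy at B3LYP-D3(BJ)/def2-SVP in the gas phase, and a barrier is counted from the minimum at the reactant end of the path. The saddle point and the minima on both sides of it were optimised at that level, and every other level you meet today is a single point on those structures.

How high is the climb at the geometry's own level? For this migration the calculation finds a barrier of 61.8 kcal/mol in electronic energy above the minimum at the reactant end of the path at B3LYP-D3(BJ)/def2-SVP in the gas phase. And where does the path end? At the product side you have a reaction energy of 18.6 kcal/mol in electronic energy between the minima at the two ends of the path at B3LYP-D3(BJ)/def2-SVP in the gas phase.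

What remains when the dispersion term is taken away? You then get a barrier of 61.8 kcal/mol in electronic energy above the minimum at the reactant end of the path at B3LYP/def2-SVP//B3LYP-D3(BJ)/def2-SVP in the gas phase. Put as a shift, at B3LYP-D3(BJ)/def2-SVP, in electronic energy, the D3(BJ) dispersion term moves the barrier, counted from the minimum at the reactant end of the path, by 0.0 kcal/mol, which counts as about the same. The two ends of the path are then separated by a reaction energy of 18.5 kcal/mol in electronic energy between the minima at the two ends of the path at B3LYP/def2-SVP//B3LYP-D3(BJ)/def2-SVP in the gas phase.

What does the third level say of the same saddle point? Its single points yield a barrier of 59.2 kcal/mol in electronic energy above the minimum at the reactant end of the path at ωB97M-V/def2-TZVP//B3LYP-D3(BJ)/def2-SVP in the gas phase. For the two minima they yield a reaction energy of 15.2 kcal/mol in electronic energy between the minima at the two ends of the path at ωB97M-V/def2-TZVP//B3LYP-D3(BJ)/def2-SVP in the gas phase. And the shift against the level of the geometry? Write it beside the others: going from B3LYP-D3(BJ)/def2-SVP to ωB97M-V/def2-TZVP//B3LYP-D3(BJ)/def2-SVP, in electronic energy in the gas phase, lowers the barrier, counted from the minimum at the reactant end of the path, by 2.6 kcal/mol.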